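How far along its path does the saddle point of this step lie, and does the step go with the others of its class?

Let us take it slowly, and begin with what each reacting atom carries in `C[C:6]#[N+:3][N-:4][C:2](c1ccccc1Cl)=[CH2:1]>>C[C:6]1=[N:3][N:4]=[C:2](c2ccccc2Cl)[CH2:1]1`. C6 carries a methyl group. C2 carries a phenyl ring with a chlorine on the ring carbon ortho to the point of attachment, and it is joined to C1 by a double bond. C1 is a methylene end, with two hydrogens and nothing else beyond C2. N3 and N4 carry no substituent at all. As drawn, N3 has the formal positive charge and N4 the formal negative charge. Read along the chain and you pass from C6 through N3 and N4 to C2, and on to C1, five atoms in a row.

As drawn, from left to right, this step is a 1,5-electrocyclisation of an N-vinyl nitrile imine.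

Now the bookkeeping, all of which can be done from the drawing. In the reactant the chain is open, with C6 and C1 at its two ends. One new bond forms, C6-C1, and it joins those two ends. Nothing breaks as drawn: C6 and C1 each gain the other as a neighbour, and every atom keeps the neighbours it had. The other changes lie along the chain. C6-N3, a triple bond as drawn, drops to a double bond. C2-C1 drops to a single bond. N4-C2, a single bond as drawn, rises to a double bond.

Look at what stands on the right of the arrow. The product is a five-membered ring made of two neighbouring nitrogens and three carbons. Its drawing bears no formal charge on any atom. No atom enters or leaves, so the two structures are isomers. The methyl group now stands on C6, which is doubly bonded to N3. The chlorophenyl group stands on C2, which is doubly bonded to N4. C1 lies between C2 and C6 as the methylene of the ring, with its two hydrogens in place.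

Counted from the minimum at the reactant end of the path, the energies are electronic, at B3LYP-D3(BJ)/def2-SVP in the gas phase; how far a bond has come is measured by the share made of its change in Wiberg bond order from end to end of the path. 16.2 kcal/mol up to the saddle point, -43.6 kcal/mol from end to end of the path. The saddle point has C6-C1 at 2.43 Å (bond order 0.31). At the saddle point the forming bond has come 25% of its way; its class, 104 steps computed alike, has a median of 26%, with eight of ten from 25% to 28%: this step lies at the lower edge of that span, within a point of its end. Up to a reaction energy of -39.9 kcal/mol, their median, these steps make up the more downhill half, with saddle points at a median of 26%; the other half at 27%: within a point of each other: in this class the two halves do not part; this step is of the more downhill half. Its class beside two others computed alike, in the order of their median reaction energies; each gives that median and the median of how far the bonds have come at the saddle points: this step's own class, 104 steps: -39.9 kcal/mol, 26%; 617 steps of the kind a hetero-Diels-Alder reaction of a diene with a heterodienophile: -15.4 kcal/mol, 43%; 47 steps of the kind a [3,3]-sigmatropic shift of an allylic azide (Winstein rearrangement): +3.7 kcal/mol, 53%. Eight of ten or more of the steps of this step's class keep within 2 points of its median; allow for as much on a next step of the class. On the same geometries the more reliable ωB97M-V/def2-TZVP gives this step a reaction energy of -52.9 kcal/mol. At ωB97M-V/def2-TZVP the median reaction energy for this step's class would be about -51 kcal/mol in place of -39.9 kcal/mol.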